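`C[C:4](C)=[O+:5][O-:9].Fc1cc(F)cc(C[NH2:7])c1`

Two bonds have to be made, C4-N7 and O9-H7, and one has to be broken, N7-H7, in the reaction `C[C:4](C)=[O+:5][O-:9].Fc1cc(F)cc(C[NH2:7])c1>>C[C:4](C)([O:5][OH:9])[NH:7]Cc1cc(F)cc(F)c1`. The step drawn here, read from left to right, is an addition of an N-H bond across a carbonyl oxide. The left-hand molecule is acetone oxide, an open chain of C4, O5 and O9. C4 carries two methyl groups and is joined to O5 by a double bond. O5 bears a formal positive charge and is joined by a single bond to O9, the terminal oxygen, which bears a formal negative charge. The right-hand molecule is a benzylamine with two fluorine atoms on its six-membered ring, each meta to the ring carbon that bears the methylene group. N7 carries H7, a second hydrogen and that methylene group. The right-hand side of the reaction holds one neutral molecule, with neither of the formal charges of acetone oxide. H7 passes from N7 to O9, and the amine nitrogen is bonded to C4. C4-O5 drops to a single bond. C4 has three bonded neighbours on the left and four on the right: the two methyl carbons, O5 and N7. O9 is the terminal oxygen of a hydroperoxide group, bonded to O5 and the former H7. N7 in the product is a secondary amine nitrogen, with one hydrogen, the methylene group and C4 as its three partners. Both levels are run on one set of geometries, from B3LYP-D3(BJ)/def2-SVP; electronic energies in the gas phase are used throughout; by reaction energy is meant the difference between the separate, relaxed molecules of the two sides. For this step the calculation gives a reaction energy of -42.9 kcal/mol at M06-2X/def2-TZVP and of -42.1 kcal/mol at ωB97M-V/def2-TZVP; that is a shift of +0.8 kcal/mol. For this class (41 counted steps), the median shift is +0.9 kcal/mol, with eight of ten between +0.4 kcal/mol and +1.6 kcal/mol; this step, one of those counted, lies inside that span. With a further step of this class in hand, add 0.9 kcal/mol to its reaction energy at M06-2X/def2-TZVP to estimate the one at ωB97M-V/def2-TZVP; 0.7 kcal/mol is the margin, as far as that span reaches from the median; it is the shift's spread that the margin measures: how near either level comes to the true value is another matter; a margin of more than half the median (0.7 kcal/mol on 0.9 kcal/mol) leaves the sign of the shift settled in eight cases of ten and its size open between +0.4 kcal/mol and +1.6 kcal/mol: what carries over is which way, not how far. On this step: -42.9 kcal/mol plus 0.9 kcal/mol gives -42.0 kcal/mol, against -42.1 kcal/mol at ωB97M-V/def2-TZVP, a gap of 0.1 kcal/mol, inside the margin; the rule aside, 0.8 kcal/mol separates the value at M06-2X/def2-TZVP from the value at ωB97M-V/def2-TZVP.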